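Let us take this one slowly, starting from what is drawn. The open chain is `C[C-:5]=[N+:3]=[CH:2][N:7]=[C:8](N)N`. Look at its two ends. C5 carries a methyl group and a formal negative charge, and it is joined to N3, which carries the formal positive charge. Go on along the chain and you meet C2, which bears one hydrogen, then N7, and then C8. What sits on C8? Two amino groups. The product is `C[C:5]1=[N:3][CH:2]=[N:7][C:8]1(N)N`, and in it C5 and C8 are bonded to each other.

Count the atoms between the ends: C5, N3, C2, N7, C8. That makes five, so a five-membered ring closes. Which bond is new? C8-C5 forms, and it is the one bond that is made outright. The rest of the chain is redrawn around it. C8-N7 drops to a single bond. C2-N7 rises to a double bond. C2-N3 drops to a single bond. The methyl group stays on C5 and both amino groups stay on C8, which in the ring has four single bonds.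

So here are the questions to carry along. How high is the barrier? Where on the way does the transition state lie? And how far apart are C5 and C8 at each place where we stop?

Two conventions are needed for the walk. For the bonds, by bond order is meant the Wiberg bond order in the IAO basis, by charge the IAO charge. For the energies, unless something else is named, an energy here is an electronic energy at B3LYP-D3(BJ)/def2-SVP in the gas phase, and a barrier is counted from the minimum at the reactant end of the path.

Start at the reactant end and keep your eye on the gap between the methyl-bearing carbon and the carbon with the two amino groups. The calculation finds that at 1% of the stretch of the path in which the bonds change the electronic energy at B3LYP-D3(BJ)/def2-SVP in the gas phase is 14.1 kcal/mol above the minimum at the reactant end of the path, with C8-C5 at 2.81 Å (bond order 0.08).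

Where is the top? According to the calculation, the transition state comes at 30% of the stretch of the path in which the bonds change. Stop there and look at the same pair of atoms: at 30% of the stretch of the path in which the bonds change the electronic energy at B3LYP-D3(BJ)/def2-SVP in the gas phase is 17.7 kcal/mol above the minimum at the reactant end of the path, with C8-C5 at 2.44 Å (bond order 0.25). As a verdict on its position, judged by how far the bond changes have come, the transition state is early.

How high is that, stated as a barrier? The calculation gives a barrier of 17.7 kcal/mol in electronic energy above the minimum at the reactant end of the path at B3LYP-D3(BJ)/def2-SVP in the gas phase. On the same geometries it gives a barrier of 15.2 kcal/mol in electronic energy above the minimum at the reactant end of the path at ωB97M-V/def2-TZVP//B3LYP-D3(BJ)/def2-SVP in the gas phase.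

Is there any pause on the way across? The calculation says that the path has a single stage.

Now walk on to the product end and look once again at C5 and C8, this time as neighbours in the ring. The calculation finds that at 99% of the stretch of the path in which the bonds change the electronic energy at B3LYP-D3(BJ)/def2-SVP in the gas phase is -9.6 kcal/mol above the minimum at the reactant end of the path, with C8-C5 at 1.65 Å (bond order 0.87).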